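`O=[S@@:6]1[O:8][CH2:7][CH:1]=[CH:3][C@H:5]1c1ccncc1>>O=[S:6]=[O:8].c1cc(/[CH:5]=[CH:3]/[CH:1]=[CH2:7])ccn1`

`COC[C@@H:5]1[CH:3]=[CH:1][CH2:7][O:8][S@:6]1=O>>COC/[CH:5]=[CH:3]/[CH:1]=[CH2:7].O=[S:6]=[O:8]`

Read from left to right, both reactions drawn here are of one class: each is a retro-hetero-Diels-Alder loss of sulfur dioxide from a sultine to a diene.

Both reactions start from the same six-membered ring, which runs from S6 through O8, C7, C1 and C3 to C5 and closes back on S6. S6 also carries an oxygen outside the ring, C7 is a methylene carbon, and C1 and C3 share the ring's double bond. In both reactions the same two ring bonds break, C5-S6 and C7-O8, and no bond forms between atoms that are unbonded in the reactant. Bonds already present change in kind: C5-C3 rises to a double bond, C1-C7 rises to a double bond, C3-C1 drops to a single bond and O8-S6 rises to a double bond. The one group that is changed sits directly on C5, an atom of the breaking bond C5-S6. In the 4-pyridyl member, C5 carries a pyridine ring through the carbon opposite its nitrogen; in the methoxymethyl member, C5 carries a methylene carbon bearing a methoxy group. S6, O8 and the outer oxygen leave as sulfur dioxide. The other product is an open-chain diene with C7 as its terminal methylene carbon and the varied group still on C5.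

Two barriers that lie 1.0 kcal/mol or less apart count as too close to call; the zero of both barriers is the reactant at its lowest located minimum; one set of geometries, from B3LYP-D3(BJ)/def2-SVP, serves both levels; all barriers here are electronic energies in the gas phase. At B3LYP-D3(BJ)/def2-SVP, the 4-pyridyl member has a barrier of 17.6 kcal/mol and the methoxymethyl member one of 20.7 kcal/mol; between the two lies a gap of 3.1 kcal/mol, the 4-pyridyl member being the lower. The 4-pyridyl member's barrier stands at 14.2 kcal/mol and the methoxymethyl member's at 15.8 kcal/mol at B3LYP-D3(BJ)/def2-TZVP; the 4-pyridyl member's is the lower by 1.6 kcal/mol. Set against B3LYP-D3(BJ)/def2-SVP, B3LYP-D3(BJ)/def2-TZVP moves the 4-pyridyl member's barrier by -3.4 kcal/mol and the methoxymethyl member's by -4.9 kcal/mol: the gap (the methoxymethyl member's barrier less the 4-pyridyl member's) goes from +3.1 kcal/mol to +1.6 kcal/mol and so moves by 1.5 kcal/mol. Across 240 counted pairs of 221 reactions in this class, the median size of a barrier's move is 4.4 kcal/mol, that of a gap's move 0.3 kcal/mol; 1.0 kcal/mol or less is the move of eight gaps in ten; 117 of the pairs have a gap that is called at B3LYP-D3(BJ)/def2-SVP: at B3LYP-D3(BJ)/def2-TZVP the order is kept in 105 of these, turned round in none and too close to call in 12; this pair is one of those counted. If a further pair of this class is in question, the gap at B3LYP-D3(BJ)/def2-SVP carries over to B3LYP-D3(BJ)/def2-TZVP as it is, within 1.0 kcal/mol in eight cases of ten; against a gap's 0.3 kcal/mol, a barrier's own median move is 4.4 kcal/mol: twice as much or more; how true either level is lies outside these numbers. For this pair the gap's move is 1.5 kcal/mol: beyond the 1.0 kcal/mol that covers eight cases of ten; the 4-pyridyl member has the lower barrier at B3LYP-D3(BJ)/def2-SVP and at B3LYP-D3(BJ)/def2-TZVP alike: the order holds.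

How often such an estimate holds was counted on some computed cases of the class; for further cases it may hold less often.

On the same geometries the more reliable ωB97M-V/def2-TZVP gives barriers of 25.5 kcal/mol for the 4-pyridyl member and 25.9 kcal/mol for the methoxymethyl member. By those values the two barriers are too close to rank.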